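`C[C:10]([CH3:8])=[C:9](C)[CH-:1][N+:6]#[C:7]c1ccc(C#N)cc1`

The two bonds on the board are H8-C7 and H8-C8, here in the 4-cyanophenyl member: `C[C:10]([CH3:8])=[C:9](C)[CH-:1][N+:6]#[C:7]c1ccc(C#N)cc1>>C[C:10](=[CH2:8])/[C:9](C)=[CH:1]\[N:6]=[CH:7]\c1ccc(C#N)cc1`. H8-C7 forms and H8-C8 breaks. Let us walk along the chain that links the two carbons. C8 is a methyl carbon on C10, C10 is double-bonded to C9, C9 carries C1, C1 is bound to N6, and N6 is triply bonded to C7. As drawn, C1 has the formal negative charge and N6 the formal positive one. In the product, C8-C10 rises to a double bond, C10-C9 drops to a single bond, C9-C1 rises to a double bond and N6-C7 drops to a double bond.

Now the one change. The cyano member, `C[C:10]([CH3:8])=[C:9](C)[CH-:1][N+:6]#[C:7]C#N`, has the same chain, with a cyano group on C7 where the other member has its 4-cyanophenyl group. The group that varies sits directly on C7, an atom that gains a bond in this step. We have three questions on the board. What does the swap do to the barrier? How far has each of the two bonds come at the transition state? And where does each reaction end?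

Before we write any energy down, we fix the setting, unless another is named: electronic energy, ωB97M-V/def2-TZVP//B3LYP-D3(BJ)/def2-SVP, the gas phase, with a barrier measured from the reactant at its lowest located minimum. In the calculation, from the cyano member to the 4-cyanophenyl member the barrier in electronic energy above the reactant at its lowest located minimum at ωB97M-V/def2-TZVP//B3LYP-D3(BJ)/def2-SVP in the gas phase goes down by 3.0 kcal/mol, from 16.6 kcal/mol to 13.6 kcal/mol.

Now the transition states, one member at a time. The group sits on C7, and the bond to ask about is H8-C7, with H8-C8 beside it. Our yardstick for the progress of a bond needs a word: the bond orders are of Wiberg's kind, in the IAO basis, at B3LYP-D3(BJ)/def2-SVP. The optimised saddle points answer for each member in turn, and at the transition state of the cyano member, H8-C8 and H8-C7 are about equally far along. Turning to the other member, H8-C8 and H8-C7 are about equally far along at the transition state of the 4-cyanophenyl member. Setting the pair side by side, the two members are about the same in the mean share of their change in bond order that the two forming and breaking bonds have made, the share of its change in bond order that H8-C7 has made, the share of its change in bond order that H8-C8 has made and the synchronicity, all at the transition state.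

Where does the hydrogen's journey end? Computed from one end of the step to the other, the reaction energy in electronic energy between the reactant and the product, each at its lowest located minimum at ωB97M-V/def2-TZVP//B3LYP-D3(BJ)/def2-SVP in the gas phase for the cyano member, -24.3 kcal/mol, is higher than that for the 4-cyanophenyl member, -29.5 kcal/mol.

We go back to the barriers once more, now with the energies from the geometry optimisation: the barrier in electronic energy above the reactant at its lowest located minimum at B3LYP-D3(BJ)/def2-SVP in the gas phase for the cyano member, 13.9 kcal/mol, is higher than that for the 4-cyanophenyl member, 11.4 kcal/mol.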